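`O=[CH:8][CH2:1][NH:9][OH:2]`

A: The forecaster reasoned that O2 would have to swing from N9 over to the aldehyde carbon C8 inside a ring of only four atoms. To the forecaster a reorganization in so small a ring should be costly.

B: Let me check the drawing before we go on. The reactant is `O=[CH:8][CH2:1][NH:9][OH:2]`, the products are `[CH2:1]=[NH:9]` and `O=[CH:8][OH:2]`. C8 carries the carbonyl oxygen and is joined to C1. C1 is joined to N9, and N9 bears the hydroxyl oxygen O2. So the ring is C8, C1, N9 and O2?

A: Yes. C8-O2 forms. C1-C8 breaks. N9-O2 breaks. C1-N9 is drawn single in the reactant and rises to a double bond in the imine.

B: What did the forecaster think would ease the climb?

A: The forecaster argued that N9-O2 should be a weak bond, ready to let go. It reasoned that C8 would take up O2 through an oxygen lone pair while C1-C8 stretched. The forecaster held that the nitrogen lone pair would feed the growing double bond to C1. A high barrier was still expected, with some relief from the polar groups.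

B: And the geometry at the top?

A: The forecaster expected C1-C8 to be stretched a good way, though still short of cleaved. It reasoned that N9-O2 should need less extension, since the forecaster thought a weak bond would break with less stretch. The forecaster judged that a release of energy toward the products would keep the saddle point from lying near them, so a central transition state was expected.

B: Then the geometry. Where do the two breaking bonds start?

A: The calculation gives C1-C8 at 1.52 Å at the reactant end of the path and N9-O2 at 1.43 Å. At the saddle point it finds lengths of 1.72 Å for C8-O2 and 1.75 Å for C1-C8 and 1.92 Å for N9-O2 at the transition state. So N9-O2 has stretched more than C1-C8, and the guess that it would need less extension does not hold. The new bond ends as C8-O2 at 1.33 Å at the product end of the path.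

B: Is it a proper saddle point, and which stretches carry the motion?

A: The calculation gives a single imaginary frequency of 755i cm-1. On the make-up of that mode, of the stretching of the three forming and breaking bonds in the imaginary mode, C1-C8 makes up 36%, and of the stretching of the three forming and breaking bonds in the imaginary mode, C8-O2 makes up 34%. For the remaining bond, of the stretching of the three forming and breaking bonds in the imaginary mode, N9-O2 makes up 30%.

B: Lengths alone do not say how far a bond has gone. What do the bond orders say?

A: A word on definitions: charges are IAO charges and bond orders are Wiberg bond orders in the IAO basis, at B3LYP-D3(BJ)/def2-SVP. The calculation gives C8-O2 with a bond order of 0.55 at the transition state, C1-C8 with a bond order of 0.62 and N9-O2 with a bond order of 0.47. The bond to the imine nitrogen appears as C1-N9 with a bond order of 1.29.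

B: And as progress?

A: By the calculation, N9-O2 stands at 56% of its change in bond order, and C1-C8 stands at 36% of its change in bond order. For the pair of breaking bonds, at the transition state, N9-O2 is further along than C1-C8. For the forming bond, C8-O2 stands at 47% of its change in bond order at the transition state. Over the set, the three forming and breaking bonds have made 46% of their change in bond order on average.

B: Does anything pause along the way?

A: As the calculation has it, along the path the bonds change in one stage.

B: Does charge pile up anywhere in the ring?

A: The calculation puts C8 with a charge of 0.27 e at the reactant end of the path and O2 with a charge of -0.47 e. At the top it finds C8 with a charge of 0.34 e at the transition state and O2 with a charge of -0.51 e.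

B: Now the energies. On what footing?

A: For the convention, what follows is electronic energy at ωB97M-V/def2-TZVP on geometries from B3LYP-D3(BJ)/def2-SVP in the gas phase wherever nothing else is named, with each barrier counted from the minimum at the reactant end of the path. According to the calculation, the same saddle point gives a barrier in electronic energy above the minimum at the reactant end of the path in the gas phase of 50.7 kcal/mol at B3LYP-D3(BJ)/def2-SVP, 60.4 kcal/mol at M06-2X/def2-TZVP and 56.9 kcal/mol at ωB97M-V/def2-TZVP. Across the whole step the calculation gives a reaction energy of -36.4 kcal/mol in electronic energy between the minima at the two ends of the path at ωB97M-V/def2-TZVP//B3LYP-D3(BJ)/def2-SVP in the gas phase.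

B: Then the guesses, one at a time. The height?

A: On the height, the blind forecast of 52.0 kcal/mol for the barrier in electronic energy above the minimum at the reactant end of the path at ωB97M-V/def2-TZVP//B3LYP-D3(BJ)/def2-SVP in the gas phase came out 4.9 kcal/mol too low.

B: The carbon-carbon distance?

A: On that distance, the blind forecast of 2.10 Å for C1-C8 at the transition state came out 0.35 Å too long.

B: The nitrogen-oxygen distance?

A: There, the forecast of 1.92 Å for N9-O2 came out exactly right, which counts as a hit.

B: And the place of the saddle point on the path?

A: On its place, the blind forecast that the transition state would be central holds: the transition state is central.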